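`N#C[C:1]1=[C:7](c2ccccc2F)[C@H:6]2O[C@@H:2]1[CH:5]=[CH:8]2>>N#C[c:1]1[c:7](-c2ccccc2F)[cH:6]o[cH:2]1.[CH:8]#[CH:5]`

`N#C[C:1]1=[C:7](c2ccoc2)[C@@H:6]2O[C@H:2]1[CH:5]=[CH:8]2>>N#C[c:1]1[c:7](-c2ccoc2)[cH:6]o[cH:2]1.[CH:8]#[CH:5]`

Each of the two reactions drawn here, read from left to right, is a retro-Diels-Alder loss of an alkyne from a 7-oxanorbornadiene to a furan.

The reacting framework is the same in the 2-fluorophenyl member and the 3-furyl member. Each reactant is a bicyclic ether with C2 and C6 as its bridgeheads. An oxygen atom bridges them, and so do two pairs of carbons: C1 and C7, joined by a double bond, and C5 and C8, also joined by a double bond and bearing hydrogens alone. A cyano group sits on C1 in both members. Two bonds break, C6-C8 and C2-C5, and the drawing shows no bond forming between atoms that were separate. The oxygen bridge stays in place. C5-C8 rises to a triple bond, C7-C1 drops to a single bond, and C6-C7 and C1-C2 gain double-bond character. The ring of oxygen, C2, C1, C7 and C6 is thereby a furan. The one change between the members is the group on C7. In the 2-fluorophenyl member it is a benzene ring with fluorine on the carbon beside the point of attachment; in the 3-furyl member it is a furan ring joined through a carbon that is not bonded to its ring oxygen. C7 is an end of neither breaking bond, but it is bonded directly to C6, which loses C6-C8. Each member gives a furan bearing the cyano group on C1 and that member's group on C7, with hydrogens on C2 and C6. The other product in both is ethyne, from C5 and C8.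

Two barriers that lie 1.0 kcal/mol or less apart count as too close to call; the energies in both media rest on the geometries optimised in the gas phase; every barrier below is an electronic energy at B3LYP-D3(BJ)/def2-SVP; either member's barrier starts from the reactant at its lowest located minimum.

In the gas phase the barrier is 39.1 kcal/mol for the 2-fluorophenyl member and 40.3 kcal/mol for the 3-furyl member; between the two lies a gap of 1.2 kcal/mol, the 2-fluorophenyl member being the lower.

The barriers in a conductor-like polarizable continuum model of acetonitrile are 39.3 kcal/mol for the 2-fluorophenyl member and 40.8 kcal/mol for the 3-furyl member; the 2-fluorophenyl member's is the lower by 1.5 kcal/mol.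

From the gas phase to the conductor-like model of acetonitrile the 2-fluorophenyl member's barrier moves by +0.2 kcal/mol and the 3-furyl member's by +0.5 kcal/mol; with its sign, as the 3-furyl member's barrier less the 2-fluorophenyl member's, the gap reads +1.2 kcal/mol and then +1.5 kcal/mol: a move of 0.3 kcal/mol.

Across 202 counted pairs of 157 reactions in this class, a gap moves by 0.3 kcal/mol in the median where a barrier moves by 0.2 kcal/mol (sizes alone), and by 0.5 kcal/mol or less in eight pairs of ten; of the 95 pairs whose gap is called in the gas phase, the order in the conductor-like model of acetonitrile is the same in 90, the reverse in none and too close to call in 5; this pair is one of those counted.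

With a further pair of the class in view, the estimate of the gap in the conductor-like model of acetonitrile is the gap in the gas phase, to within 0.5 kcal/mol in eight cases of ten; a single barrier moves no further here than a gap: 0.2 kcal/mol in the median against 0.3 kcal/mol; the 0.5 kcal/mol comes from the spread of the gaps' moves and says nothing of the error of the continuum model.

The gap of this pair moves by 0.3 kcal/mol, which lies within the 0.5 kcal/mol that covers eight cases of ten; the order of the two holds, with the 2-fluorophenyl member the lower in the gas phase as in the conductor-like model of acetonitrile.

How often such an estimate holds was counted on some computed cases of the class; for further cases it may hold less often.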